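`CC/[C:4](C)=[S+:9]/[O-:6].C[C:8]#[C:1]Br>>CC[C@@:4]1(C)[S:9][O:6][C:8](C)=[C:1]1Br`

`C/[C:4](CC#N)=[S+:9]\[O-:6].C[C:8]#[C:1]Br>>C[C@@:4]1(CC#N)[S:9][O:6][C:8](C)=[C:1]1Br`

The pair shown is made of two reactions of a single class: from left to right as drawn, a 1,3-dipolar cycloaddition of a sulfine (a thiocarbonyl oxide) to an alkyne each time.

Both reactions start from the same bromoalkyne, `C[C:8]#[C:1]Br`, with bromine on C1 and a methyl group on C8, and both end in the same kind of ring. On the left-hand side of the ethyl member and of the cyanomethyl member stand this alkyne and a sulfine, in which C4 is double-bonded to S9 and S9 carries O6, with a formal plus charge on S9 and a formal minus charge on O6. C4 of the sulfine bears a methyl group and a second group. On the right-hand side stands one molecule, a five-membered ring running C4, S9, O6, C8, C1 and back to C4. Two bonds are new in it: C4-C1 and O6-C8. C4-S9 drops to a single bond, C1-C8 drops from a triple to a double bond, and the formal charges on S9 and O6 are gone. The one group that changes is the second group on C4: ethyl in the ethyl member, cyanomethyl in the cyanomethyl member. On both sides it sits directly on C4, an atom whose bonds change, joined through its methylene carbon; in the ring, C4 is the saturated carbon between S9 and C1.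

The same structures, those optimised at B3LYP-D3(BJ)/def2-SVP, are used at both levels; which member has the lower, that is the more negative, reaction energy is said only for differences above 1.0 kcal/mol; one definition serves both members: right-hand side less left-hand side, taken between the separate, relaxed molecules of the two sides; neither the kind of energy nor the medium changes: each number is an electronic reaction energy in the gas phase.

At B3LYP-D3(BJ)/def2-SVP, -66.4 kcal/mol is computed as the reaction energy of the ethyl member, -67.2 kcal/mol as that of the cyanomethyl member; with a difference of 0.8 kcal/mol no lower member is named.

The ethyl member's reaction energy at B3LYP-D3(BJ)/def2-TZVP amounts to -48.4 kcal/mol, the cyanomethyl member's to -50.1 kcal/mol; the two differ by 1.7 kcal/mol, with the cyanomethyl member the lower.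

On paper, the cyanomethyl member's reaction forwards and the ethyl member's backwards add up to an exchange, whose energy is the cyanomethyl member's reaction energy less the ethyl member's.

Putting B3LYP-D3(BJ)/def2-TZVP in place of B3LYP-D3(BJ)/def2-SVP shifts the ethyl member's reaction energy by +18.0 kcal/mol and the cyanomethyl member's by +17.1 kcal/mol; with its sign, the difference is -0.8 kcal/mol before and -1.7 kcal/mol after the change, 0.9 kcal/mol apart.

In this class, where 566 pairs of 461 reactions are counted, a pair's difference changes by a median of 0.6 kcal/mol, against 18.9 kcal/mol for a reaction energy alone, both as sizes; in eight pairs out of ten the change is 1.3 kcal/mol or less; a lower member is named at B3LYP-D3(BJ)/def2-SVP in 435 pairs; at B3LYP-D3(BJ)/def2-TZVP that member stays lower in 389, gives way in none, and the call is too close in 46; this pair was itself counted.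

If the pair is a new one of this class, estimate the difference at B3LYP-D3(BJ)/def2-TZVP by the one at B3LYP-D3(BJ)/def2-SVP; eight times out of ten the two lie within 1.3 kcal/mol; the lower member stays the lower in 389 of 435 pairs that can be ranked; for a single reaction energy the median shift is 18.9 kcal/mol, two times the difference's 0.6 kcal/mol or more; whether either level is right in itself, these counts do not say.

Held against that rule, this pair's difference changes by 0.9 kcal/mol, within the rule's 1.3 kcal/mol; at B3LYP-D3(BJ)/def2-SVP no lower member can be named, while at B3LYP-D3(BJ)/def2-TZVP the cyanomethyl member lies lower.

How often such an estimate holds was counted on some computed cases of the class; for further cases it may hold less often.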